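What goes through a forecaster's head at the first sight of this drawing, `C/[N+:6]([CH2-:3])=[CH:1]/C.c1ccc(C[C:5]#[CH:4])nc1>>C[N:6]1[CH2:3][CH:4]=[C:5](Cc2ccccn2)[C@@H:1]1C`? The forecaster thought that this step should run strongly downhill, since only pi bonding should be given up on the way. It concluded that the transition state should come early on that path.

Now read the drawing with me, atom by atom, the way the forecaster had to. As drawn, from left to right, this step is a 1,3-dipolar cycloaddition of an azomethine ylide to an alkyne. Partner A is `[CH2-:3]/[N+:6](C)=[CH:1]\C`, which bears C1, C3 and N6, and partner B is `[CH:4]#[C:5]Cc1ccccn1`, which bears C4 and C5.

Count the atoms with me. Two bonds form, C1-C5 and C3-C4, and a ring of five atoms closes through N6, C3, C4, C5 and C1. C1-N6 drops to a single bond. C5-C4 is drawn triple in partner B and double in the product. What does each of the four carbons carry? C3 is a bare methylene end, and C4 carries only hydrogen. C1 carries a methyl group, and C5 carries the pyridylmethyl group. N6 carries a methyl group of its own.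

How high should the climb be? The forecaster reasoned that an ylide of this unstabilised kind should be very reactive. It reasoned that the main cost in free energy should come from bringing two molecules together and freezing their rotations.

And the distances at the top of that climb? The forecaster reasoned that the two unsubstituted ends C3 and C4 should meet with little resistance, and that this pair should give the shorter distance. The forecaster reasoned that the substituted pair C1 and C5 should suffer more repulsion, and that its distance should be the longer one. It concluded that both distances should stay long in an early transition state.

Keep that reasoning in mind, and now take the results one at a time. First you need the ground rules: here the level is ωB97M-V/def2-TZVP//B3LYP-D3(BJ)/def2-SVP in the gas phase, energies are told in free energy (low modes after Grimme, 1 M) and a barrier is measured from the separated molecules, save where something else is named. One more ground rule, for bonding and charge: the charges are IAO charges and the bond orders are of Wiberg's kind, in the IAO basis, at B3LYP-D3(BJ)/def2-SVP. What kind of point have you got at the top? The saddle point shows a single imaginary frequency of 334i cm-1, and along the path the bonds change in one stage.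

How high is it, then? Level after level on the same structures (the saddle point and the minima on both sides, from B3LYP-D3(BJ)/def2-SVP), the barrier in free energy (low modes after Grimme, 1 M) above the separated molecules in the gas phase reads 11.5 kcal/mol at B3LYP-D3(BJ)/def2-SVP, 13.6 kcal/mol at M06-2X/6-311+G(d,p), 11.4 kcal/mol at M06-2X/6-31G(d), 16.3 kcal/mol at ωB97X-D/def2-TZVP and 14.8 kcal/mol at ωB97M-V/def2-TZVP. The blind forecast of 21.0 kcal/mol for the barrier in free energy (low modes after Grimme, 1 M) above the separated molecules at ωB97M-V/def2-TZVP//B3LYP-D3(BJ)/def2-SVP in the gas phase came out 6.2 kcal/mol too high. And what does the step yield from end to end? For the full step the calculation sets down a -67.5 kcal/mol reaction energy at ωB97M-V/def2-TZVP//B3LYP-D3(BJ)/def2-SVP in the gas phase, in free energy (low modes after Grimme, 1 M), between the separate, relaxed molecules of the two sides.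

Now look inside the barrier, and start with what each partner pays to change its shape. The electronic distortion energy of partner B at B3LYP-D3(BJ)/def2-SVP in the gas phase, 8.8 kcal/mol, is larger than that of partner A, 6.6 kcal/mol. Next to these two costs stands an electronic interaction energy of -17.6 kcal/mol between the two distorted partners at the transition state at B3LYP-D3(BJ)/def2-SVP in the gas phase.

What about the frontier orbitals? Partner A offers the HOMO of partner A at -4.1 eV at B3LYP-D3(BJ)/def2-SVP and the LUMO of partner A at 0.2 eV at B3LYP-D3(BJ)/def2-SVP. Partner B offers the HOMO of partner B at -7.0 eV at B3LYP-D3(BJ)/def2-SVP and the LUMO of partner B at -0.9 eV at B3LYP-D3(BJ)/def2-SVP. Pair them off across the two molecules and you arrive here: the gap from the HOMO of partner B to the LUMO of partner A at B3LYP-D3(BJ)/def2-SVP, 7.2 eV, is larger than the gap from the HOMO of partner A to the LUMO of partner B at B3LYP-D3(BJ)/def2-SVP, 3.2 eV. And the charge between the two partners? Partner A has given up 0.15 e of charge at the transition state, and partner B has taken up 0.15 e of charge at the transition state.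

Turn now to the geometry of the ring as it closes, one new bond at a time. The optimised structure has a C1-C5 distance of 2.46 Å at the transition state. The forecast of 2.35 Å for C1-C5 came out 0.11 Å too short, which counts as a hit. Now the other new bond, in the same structure: here you read a C3-C4 distance of 2.49 Å. The forecast of 2.20 Å for C3-C4 came out 0.29 Å too short. What do these distances become in the finished ring? There you find a C1-C5 distance of 1.52 Å at the product end of the path and a C3-C4 distance of 1.50 Å.

Distances are one yardstick, and you want a second one. Take the new bonds first, where you see C1-C5 with a bond order of 0.21 at the transition state and C3-C4 with a bond order of 0.24. Beside them stand C1-N6 with a bond order of 1.33, C5-C4 with a bond order of 2.61 and C3-N6 with a bond order of 1.32. How far along the way to the product is that? C1-C5 has covered 20% of the way to its product bond order, and C3-C4 has covered 22% of the way to its product bond order. The two forming bonds have made 21% of their change in bond order on average. So what is the look of this transition state on the path? The blind forecast that the transition state would be early holds: the saddle point is early.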